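Groups on the reacting atoms, read straight off the drawing: `CC(=O)O[CH2:9][C:3]1([Se@@:2](C)=[O:1])CCCC1>>CC(=O)O[CH:9]=[C:3]1CCCC1.C[Se:2][OH:1]`. As drawn, from left to right, this step is a selenoxide syn elimination. The reactant has an all-carbon five-membered ring, and one ring carbon bears two groups outside the ring. That carbon is C3. One group on it is the selenium Se2, which also carries a methyl group and O1, with the selenium-oxygen bond drawn double, and Se2 is drawn with a defined configuration. The other group on C3 is C9, a methylene carbon bearing H9, a second hydrogen and the oxygen of an acetate ester. Two bonds break and one forms: H9-C9 breaks, C3-Se2 breaks, H9-O1 forms. H9 passes from C9 to O1, and Se2 leaves C3. C9-C3 rises to a double bond. One product is an alkene with C3 as its ring end and C9 as the end bearing one hydrogen and the acetate oxygen. The other is a small selenium compound: Se2 bonded to the methyl group and to O1, and O1 bonded to the former H9, its link to Se2 now drawn single. Each barrier stands above the reactant at its lowest located minimum; one level serves throughout, B3LYP-D3(BJ)/def2-SVP, and the energies are electronic; a solvent model enters by single points alone, on the geometries optimised in the gas phase. This step's barrier stands at 21.7 kcal/mol in the gas phase and at 23.1 kcal/mol in a conductor-like polarizable continuum model of acetonitrile, a shift of +1.4 kcal/mol with the change of medium. Across the 134 steps counted in this class, the shift of the barrier has +2.1 kcal/mol as its median and +0.8 kcal/mol to +3.0 kcal/mol as the span of eight in ten; this step, itself counted, lies within that span. With a further step of the class in view, add 2.1 kcal/mol to the value in the gas phase, and the result estimates that step's barrier in the conductor-like model of acetonitrile; the margin on that is 1.3 kcal/mol, the span's greatest distance from the median; such a margin leaves the continuum model's own error aside; at 1.3 kcal/mol the margin is over half of the median's 2.1 kcal/mol: the rule says which way the barrier shifts rather than how far. Taking this step as the case, 21.7 kcal/mol plus 2.1 kcal/mol is 23.8 kcal/mol; in the conductor-like model of acetonitrile the calculation finds 23.1 kcal/mol; the two lie 0.7 kcal/mol apart, inside the margin; the barrier in the gas phase, left as it is, lies 1.4 kcal/mol from the value computed in the conductor-like model of acetonitrile. On the same geometries the more reliable ωB97M-V/def2-TZVP gives this step a gas-phase barrier of 31.1 kcal/mol.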